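I start from the drawing: `C[C-:8](N)/[NH+:1]=[CH:2]/N.C1[CH2:4][CH2:7]1>>C[C:8]1(N)[NH:1][CH:2](N)[CH2:7]C[CH2:4]1`.

Bonds first. C8-C4 forms. C2-C7 forms. C4-C7 breaks. That makes two bonds formed and one broken, all in the same step.

Now the partners. C8 carries a methyl group, an amino group and the formal negative charge. N1, bonded to C8, carries the formal positive charge. C2 carries the other amino group. The second molecule is a bare three-membered ring of carbons, and C4 and C7 are two of its atoms. C4-C7 breaks, so C4 and C7 become the ends of a three-carbon chain. C4 goes to C8. C7 goes to C2. I count the new ring: C8, N1, C2, C7, the middle carbon, C4. Six atoms. The product is neutral, with both formal charges gone.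

The calculation located the saddle point and the minima on both sides at B3LYP-D3(BJ)/def2-SVP in gas phase. The other two levels, M06-2X/def2-TZVP and ωB97M-V/def2-TZVP, are single points on those geometries. How high is this saddle point? How far does the number differ from level to level? I take the shifts before the barriers. What follows is electronic energy at B3LYP-D3(BJ)/def2-SVP in the gas phase wherever nothing else is named, with each barrier counted from the separated molecules.

I begin with the first single-point level. In electronic energy in the gas phase, the change from B3LYP-D3(BJ)/def2-SVP to M06-2X/def2-TZVP//B3LYP-D3(BJ)/def2-SVP raises the barrier, counted from the separated molecules, by 8.0 kcal/mol. The second comes next. In electronic energy in the gas phase, the change from B3LYP-D3(BJ)/def2-SVP to ωB97M-V/def2-TZVP//B3LYP-D3(BJ)/def2-SVP raises the barrier, counted from the separated molecules, by 6.7 kcal/mol.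

Now the barriers themselves, in the same order. For the first single point I write down a 52.5 kcal/mol barrier in electronic energy above the separated molecules at M06-2X/def2-TZVP//B3LYP-D3(BJ)/def2-SVP in the gas phase. For the second I write down a 51.2 kcal/mol barrier in electronic energy above the separated molecules at ωB97M-V/def2-TZVP//B3LYP-D3(BJ)/def2-SVP in the gas phase. The base of both shifts, at the geometry's own level, is a 44.5 kcal/mol barrier in electronic energy above the separated molecules at B3LYP-D3(BJ)/def2-SVP in the gas phase.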